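`C#[C:2][N:1](C)[C-:7]=[NH2+:5]`

Bonds to begin with. C7-C2 forms. N1-C2 breaks. That is the skeleton of the step, and I read it off `C#[C:2][N:1](C)[C-:7]=[NH2+:5]>>C#[C:2]/[C:7](=[N:1]/C)[NH2:5]`.

In the reactant `C#[C:2][N:1](C)[C-:7]=[NH2+:5]` the ethynyl group hangs on N1 through C2. N1 also carries a methyl group and is bonded to C7. C7 is drawn with a negative formal charge, and its neighbour N5 with a positive one. In the product `C#[C:2]/[C:7]([NH2:5])=[N:1]/C` the ethynyl group stands on C7. So C2 moves from N1 to the adjacent atom C7. It is a shift between neighbours.

What does that mean for the saddle point? C2 has to be in touch with both N1 and C7 there. With the N1 to C7 link, these three reacting atoms form a three-membered ring at the transition state. N5 lies outside that ring.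

The drawn structures show two further changes. C7-N5 drops to a single bond. C7-N1 rises to a double bond. The formal charges are gone in the product.

Now I need an energy, and I need to fix my convention once: unless something else is named, an energy here is an electronic energy at B3LYP-D3(BJ)/def2-SVP in the gas phase, and a barrier is counted from the minimum at the reactant end of the path. The saddle point and the minima on both sides were optimised at that level. The other levels are single points on those geometries.

My questions are plain. How high is the barrier at the geometry's own level? What does each of the other levels give for it? What does the dispersion term do to it? How much energy does the step release?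

I start with the barriers, one level after another: on the geometries optimised at B3LYP-D3(BJ)/def2-SVP, the saddle point's and those of the minima on both sides, the barrier in electronic energy above the minimum at the reactant end of the path in the gas phase comes to 39.7 kcal/mol at B3LYP-D3(BJ)/def2-SVP, 39.8 kcal/mol at B3LYP/def2-SVP, 43.8 kcal/mol at M06-2X/def2-TZVP and 45.1 kcal/mol at ωB97M-V/def2-TZVP.

Next the reaction energies. At the geometry's own level I get a -31.9 kcal/mol reaction energy in electronic energy between the minima at the two ends of the path at B3LYP-D3(BJ)/def2-SVP in the gas phase. Leaving the dispersion term away gives a -32.0 kcal/mol reaction energy in electronic energy between the minima at the two ends of the path at B3LYP/def2-SVP//B3LYP-D3(BJ)/def2-SVP in the gas phase. The third level yields a -31.2 kcal/mol reaction energy in electronic energy between the minima at the two ends of the path at M06-2X/def2-TZVP//B3LYP-D3(BJ)/def2-SVP in the gas phase. The fourth yields a -31.6 kcal/mol reaction energy in electronic energy between the minima at the two ends of the path at ωB97M-V/def2-TZVP//B3LYP-D3(BJ)/def2-SVP in the gas phase.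

Now the shifts of the barrier, in the same order. On the dispersion term, at B3LYP-D3(BJ)/def2-SVP, in electronic energy, the D3(BJ) dispersion term moves the barrier, counted from the minimum at the reactant end of the path, by 0.1 kcal/mol, which counts as about the same. Then the third level: going from B3LYP-D3(BJ)/def2-SVP to M06-2X/def2-TZVP//B3LYP-D3(BJ)/def2-SVP, in electronic energy in the gas phase, raises the barrier, counted from the minimum at the reactant end of the path, by 4.1 kcal/mol. And the fourth: going from B3LYP-D3(BJ)/def2-SVP to ωB97M-V/def2-TZVP//B3LYP-D3(BJ)/def2-SVP, in electronic energy in the gas phase, raises the barrier, counted from the minimum at the reactant end of the path, by 5.4 kcal/mol.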